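Start with what you can read off `CC[n:5]1[n:8][c:9](C)[o:2][c:1]1=O>>CC[N-:5][N+:8]#[C:9]C.O=[C:1]=[O:2]`: an ethyl group sits on N5, a methyl group on C9, and C1 carries a carbonyl oxygen. As drawn, from left to right, this step is a loss of carbon dioxide from a 1,3,4-oxadiazol-2(3H)-one to a nitrile imine. What is the reactant? It is a five-membered ring of C1, N5, N8, C9 and O2, with two adjacent nitrogens. Which bonds break? Two ring bonds, C9-O2 and N5-C1, in the same step. Where does O2 end up? It stays on C1, in carbon dioxide, and C1-O2 rises to a double bond. And the other product? It is an open chain, drawn with a triple bond between N8 and C9, a positive charge on N8 and a negative charge on N5.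

Every barrier here is an electronic energy at B3LYP-D3(BJ)/def2-SVP; barriers are heights above the reactant at its lowest located minimum; the geometries are those optimised in the gas phase, and a solvent model enters by single-point energies on them. This step's barrier is 54.9 kcal/mol in the gas phase and 51.9 kcal/mol in a conductor-like polarizable continuum model of toluene: a change of -3.0 kcal/mol. Looking at all 111 counted steps of this class, the median of the shifts is -2.1 kcal/mol, and -2.8 kcal/mol to -1.4 kcal/mol is the span of eight in ten; this step is one of the counted; it lies below that span. For a further step that belongs to this class, its barrier in the gas phase less 2.1 kcal/mol stands for the one in the conductor-like model of toluene; the margin on that is 0.7 kcal/mol, the span's greatest distance from the median; such a margin leaves the continuum model's own error aside. For the step at hand, 54.9 kcal/mol less 2.1 kcal/mol gives 52.8 kcal/mol; the barrier computed in the conductor-like model of toluene is 51.9 kcal/mol, a distance of 0.9 kcal/mol, outside the margin; with nothing taken off the gap would be 3.0 kcal/mol.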